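Look at the ring you are given: `C[C@@H:8]1[CH:9]=[C:3](c2ccccn2)[CH2:5][S:1]1(=O)=O`. You can check it by walking round: S1, C8, C9, C3, C5 and back to S1, a ring of five atoms. S1 carries two oxygens and is bonded to C8 and C5. C8 bears a methyl group and a hydrogen. C5 is a methylene. C3 carries the pyridyl group and a double bond to C9.

What can this molecule do? It can lose sulfur dioxide and open to a diene, and you can draw that in two ways. The E-alkene path is `C[C@@H:8]1[CH:9]=[C:3](c2ccccn2)[CH2:5][S:1]1(=O)=O>>C/[CH:8]=[CH:9]/[C:3](c1ccccn1)=[CH2:5].O=[S:1]=O`, and the Z-alkene path is `C[C@@H:8]1[CH:9]=[C:3](c2ccccn2)[CH2:5][S:1]1(=O)=O>>C/[CH:8]=[CH:9]\[C:3](c1ccccn1)=[CH2:5].O=[S:1]=O`. Which bonds change? On each path C8-S1 breaks and C5-S1 breaks. C8-C9 rises to a double bond, C3-C5 rises to a double bond, and C9-C3 drops to a single bond. The list of bonds is the same on the two paths. They differ in name: E-alkene or Z-alkene, told apart at the new double bond between C8 and C9.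

What would you make of these drawings alone? Let us hear a forecaster who had the structures and no numbers. The forecaster reasoned that C8 and C5 would open in a disrotatory fashion. It reasoned that C5, with its two hydrogens, would impose no preference. It thought that the sense of rotation at C8 would decide the geometry of the new double bond: a methyl turning outward would deliver the E-alkene, and a methyl turning inward would deliver the Z-alkene. The forecaster argued that an inward methyl would have to sweep past the departing sulfur dioxide and would end up on the same side as C3 with its pyridyl group. It judged that this penalty would already be felt at the transition state. The forecaster expected that the E-alkene path would have the lower barrier, and it guessed a size for the gap.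

What follows is electronic energy at ωB97M-V/def2-TZVP on geometries from B3LYP-D3(BJ)/def2-SVP in the gas phase wherever nothing else is named, with each barrier counted from the reactant at its lowest located minimum. Now the two barriers. The blind forecast that the E-alkene path would have the lower barrier holds: the barrier in electronic energy above the reactant at its lowest located minimum at ωB97M-V/def2-TZVP//B3LYP-D3(BJ)/def2-SVP in the gas phase on the Z-alkene path, 38.9 kcal/mol, is higher than that on the E-alkene path, 33.6 kcal/mol. The blind forecast of 2.5 kcal/mol for the gap by which the E-alkene path would lie below the other, both barriers taken in electronic energy above the reactant at its lowest located minimum at ωB97M-V/def2-TZVP//B3LYP-D3(BJ)/def2-SVP in the gas phase, came out 2.8 kcal/mol too small.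

Now go inside the two transition states. Charges are IAO charges and bond orders are Wiberg bond orders in the IAO basis, at B3LYP-D3(BJ)/def2-SVP. How far has each bond come? The transition state is central in both paths. On the E-alkene path you find C8-S1 at 2.50 Å and C5-S1 at 2.12 Å at the E-alkene transition state. C8-S1 is further along than C5-S1 at the E-alkene transition state. On the Z-alkene path you find C8-S1 at 2.50 Å and C5-S1 at 2.22 Å at the Z-alkene transition state.

What do the two structures share? The two paths are about the same in the C8-S1 distance and the charge on C8, all at the transition state. Where do they part, then? Turn to the other carbon-sulfur bond, the one at the methylene end. C5-S1 at the Z-alkene transition state, 2.22 Å, is longer than that bond at the E-alkene transition state, 2.12 Å. The same atom carries a second contrast. The charge on C5 at the Z-alkene transition state, -0.33 e, is more positive than that at the E-alkene transition state, -0.37 e.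

Now set the two paths side by side on energy. The barrier in electronic energy above the reactant at its lowest located minimum at ωB97M-V/def2-TZVP//B3LYP-D3(BJ)/def2-SVP in the gas phase of the E-alkene path lies 5.3 kcal/mol below that of the Z-alkene path, and the E-alkene path is favoured over the Z-alkene path, of the paths computed. What about the end points of the two paths? The reaction energy in electronic energy between the separate, relaxed molecules of the two sides at ωB97M-V/def2-TZVP//B3LYP-D3(BJ)/def2-SVP in the gas phase on the Z-alkene path, 21.3 kcal/mol, and that on the E-alkene path, 20.8 kcal/mol, are about the same. A second pair of barriers comes with the geometries themselves. The barrier in electronic energy above the reactant at its lowest located minimum at B3LYP-D3(BJ)/def2-SVP in the gas phase on the Z-alkene path, 24.3 kcal/mol, is higher than that on the E-alkene path, 19.8 kcal/mol.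

Does the C5-S1 distance at the transition state go along with the barrier in this pair?

In this pair the lower barrier in electronic energy above the reactant at its lowest located minimum at ωB97M-V/def2-TZVP//B3LYP-D3(BJ)/def2-SVP in the gas phase goes with the shorter C5-S1 distance at the transition state.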